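Question: which bonds change in the step `COC(=O)[C:9]1=[C:8](F)[CH2:3][O:7][C:5](=O)[CH2:6]1>>COC(=O)[C:9]([C:8](F)=[CH2:3])=[CH2:6].O=[C:5]=[O:7]`, and what does the calculation give for its barrier?

As drawn, from left to right, this step is a retro-hetero-Diels-Alder loss of carbon dioxide from a 3,6-dihydro-2-pyranone to a diene.

The ester group sits on C9 and a fluorine atom on C8, and these two carbons carry the double bond of the ring in `COC(=O)[C:9]1=[C:8](F)[CH2:3][O:7][C:5](=O)[CH2:6]1`. Next to C8 stands C3, a methylene carbon bonded to the ring oxygen O7. Next to C9 stands C6, a second methylene carbon, bonded to the carbonyl carbon C5. C5 is bonded to O7 and carries the carbonyl oxygen. The ring has six members: C9, C8, C3, O7, C5 and C6.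

Two ring bonds change by breaking: C6-C5 breaks, and C3-O7 breaks. C6-C9 rises to a double bond, C8-C3 rises to a double bond, and O7-C5 rises to a double bond. C9-C8 drops to a single bond. C5 and its two oxygen atoms, O7 among them, make up `O=C=O`. The remaining four ring atoms make up the carbon chain of `[CH2:3]=[C:8](F)[C:9](=[CH2:6])C(=O)OC`, with C6 and C3 as its methylene ends.

No structure was relaxed in a solvent model: each such model acts on the gas-phase geometries as they are; all barriers rest on electronic energies from B3LYP-D3(BJ)/def2-SVP; each barrier stands above the reactant at its lowest located minimum. From the gas phase to a conductor-like polarizable continuum model of toluene this step's barrier goes from 46.6 kcal/mol to 45.6 kcal/mol: a change of -1.0 kcal/mol. Taking the 493 counted steps of the class together, a median shift of -1.2 kcal/mol is found, and a span of -2.2 kcal/mol to -0.4 kcal/mol for eight of ten; this step belongs to those counted and lies within that span. Where a further step of this class comes in, the class's rule gives that step's barrier in the conductor-like model of toluene as the one in the gas phase less 1.2 kcal/mol, in most cases within 1.0 kcal/mol, the span's greatest distance from the median; the margin tells how well the one medium's barrier can stand in for the other's, nothing on the continuum model's accuracy; more than half of the median shift is margin here (1.0 kcal/mol of 1.2 kcal/mol): the direction carries to a further step, the size much less so. On the present step 46.6 kcal/mol less 1.2 kcal/mol comes out at 45.4 kcal/mol; in the conductor-like model of toluene the calculation finds 45.6 kcal/mol; the gap, 0.2 kcal/mol, lies inside the margin; the barrier in the gas phase, left as it is, lies 1.0 kcal/mol from the value computed in the conductor-like model of toluene.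

How often such an estimate holds was counted on some computed cases of the class; for further cases it may hold less often.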